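The bonds to be made and broken are read off the drawing `N#Cc1ccc([C:9]([CH:1]=[CH2:2])=[N+:3]=[N-:8])cc1>>N#Cc1ccc([C:9]2=[CH:1][CH2:2][N:8]=[N:3]2)cc1`. As drawn, from left to right, this step is a 1,5-electrocyclisation of a vinyldiazo compound to a 3H-pyrazole. On the left stands one open-chain molecule, `[CH2:2]=[CH:1][C:9](=[N+:3]=[N-:8])c1ccc(C#N)cc1`: its diazo carbon, C9, carries a vinyl group, made up of C1 and C2, and a phenyl ring with a cyano group para to C9. On the right stands one cyclic molecule, `N#Cc1ccc([C:9]2=[CH:1][CH2:2][N:8]=[N:3]2)cc1`. Its new ring has five atoms, three of them carbon and two nitrogen. The one new bond is C2-N8, between the terminal carbon of the vinyl group and the outer nitrogen of the diazo group, and it closes the ring. No pair of bonded atoms comes apart. C2-C1, the double bond of the vinyl group, drops to a single bond, and C1-C9, a single bond on the left, rises to a double bond. The link from C9 to the inner diazo nitrogen, N3, is drawn double on the left and single on the right. The formal charges of the diazo group, plus on N3 and minus on N8, have no counterpart on the right, where the molecule is drawn neutral. N8, a terminal atom on the left, is a ring atom on the right, and C2, an alkene carbon on the left, is a saturated ring carbon bearing two hydrogens. The class is one in which one molecule becomes another; the two reaction energies told here are taken between the reactant and the product, each at its lowest located minimum, as the product side's energy less the reactant side's; the geometries, the harmonic frequencies and the energies all come from one level, B3LYP-D3(BJ)/def2-SVP in the gas phase; 298.15 K, every species an ideal gas at 1 atm. This step has an electronic reaction energy of -7.9 kcal/mol; in free energy it stands at -5.5 kcal/mol: a correction of +2.4 kcal/mol. The entropy term alone comes to +2.0 kcal/mol: as many molecules leave as entered, and what changes is mostly vibration; zero-point energy and thermal enthalpy make up the other +0.4 kcal/mol of the correction. Over 14,077 computed steps of every class in which one molecule becomes another (up to 26 non-hydrogen atoms), the corrections centre on a median of 0.0 kcal/mol, with four in five between -1.7 kcal/mol and +2.8 kcal/mol; for any such step of a class not counted here the electronic reaction energy stands as the estimate; margin 2.8 kcal/mol. +1.8 kcal/mol is the median correction of 97 counted steps of this one class; four in five of them lie from +1.0 kcal/mol to +2.4 kcal/mol; this step's own correction lies at the upper end of that range. On a further step of the class the estimate of the reaction energy in free energy is its electronic reaction energy plus 1.8 kcal/mol, give or take 0.8 kcal/mol (how far that range reaches from its median); what the margin covers is the correction's spread, not the error of a reaction energy. Here the rule by the count of molecules leaves -7.9 kcal/mol as it stands, and the calculation gives -5.5 kcal/mol: a gap of 2.4 kcal/mol, inside that rule's margin of 2.8 kcal/mol. The class's rule, worked likewise: -7.9 kcal/mol plus 1.8 kcal/mol gives -6.1 kcal/mol, 0.6 kcal/mol from the computed -5.5 kcal/mol, inside the class's margin of 0.8 kcal/mol; on this step the class's rule is the closer of the two.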